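Bonds first, straight from the drawing: `O=[C:7]1[CH:5]=[C:8](C(F)(F)F)[C@@H:1]1c1cccnc1>>O=[C:7]=[CH:5]/[C:8](C(F)(F)F)=[CH:1]\c1cccnc1`. C7-C1 breaks. C7-C5 rises to a double bond. C8-C1 rises to a double bond. C5-C8 drops to a single bond. I count one bond broken and three bonds that change their order. The trifluoromethyl group stands on C8, and the pyridine ring stands on C1. The drawn ring on the left has four atoms, and on the right that ring is open.

As drawn, from left to right, this step is an electrocyclic ring opening of a cyclobutenone to a vinylketene.

Now the open questions. How high is the saddle point between these two structures? Which number earns the name barrier? From which zero do I count? I fix the convention before I touch an energy: unless something else is named, an energy here is an electronic energy at ωB97M-V/def2-TZVP on geometries from B3LYP-D3(BJ)/def2-SVP in the gas phase, and a barrier is counted from the reactant at its lowest located minimum.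

I start with the bare quantity. The calculation finds a barrier in electronic energy above the reactant at its lowest located minimum at ωB97M-V/def2-TZVP//B3LYP-D3(BJ)/def2-SVP in the gas phase that comes to 29.0 kcal/mol.

Now I climb the ladder of energy kinds, one rung at a time. The zero-point rung comes next, and here I read a barrier in electronic energy with zero-point energy above the reactant at its lowest located minimum at ωB97M-V/def2-TZVP//B3LYP-D3(BJ)/def2-SVP in the gas phase that comes to 27.2 kcal/mol. The same rung can also be seen as a shift at the geometry level: going from electronic energy to electronic energy with zero-point energy at B3LYP-D3(BJ)/def2-SVP in the gas phase lowers the barrier, counted from the reactant at its lowest located minimum, by 1.8 kcal/mol.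

On the next rung I take a barrier in enthalpy above the reactant at its lowest located minimum at ωB97M-V/def2-TZVP//B3LYP-D3(BJ)/def2-SVP in the gas phase that comes to 27.2 kcal/mol.

Then comes free energy, where I note a barrier in free energy (harmonic, 1 atm) above the reactant at its lowest located minimum at ωB97M-V/def2-TZVP//B3LYP-D3(BJ)/def2-SVP in the gas phase that comes to 27.1 kcal/mol. Seen as a shift, going from electronic energy to free energy (harmonic, 1 atm) at B3LYP-D3(BJ)/def2-SVP in the gas phase lowers the barrier, counted from the reactant at its lowest located minimum, by 1.9 kcal/mol.

I change the treatment of the low modes and write down a barrier in free energy (low modes after Grimme, 1 atm) above the reactant at its lowest located minimum at ωB97M-V/def2-TZVP//B3LYP-D3(BJ)/def2-SVP in the gas phase that comes to 27.1 kcal/mol.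

One rung remains. The standard state of a free energy for a dissolved species is the fixed reference concentration at which each species is taken. On that footing the saddle point carries a barrier in free energy (harmonic, 1 M) above the reactant at its lowest located minimum at ωB97M-V/def2-TZVP//B3LYP-D3(BJ)/def2-SVP in the gas phase that comes to 27.1 kcal/mol. With the low modes treated the other way, I get a barrier in free energy (low modes after Grimme, 1 M) above the reactant at its lowest located minimum at ωB97M-V/def2-TZVP//B3LYP-D3(BJ)/def2-SVP in the gas phase that comes to 27.1 kcal/mol.

Now the zero. Every barrier so far shares the one named at the start. The path has a starting point of its own, the minimum at its reactant end. From that point I return to the bare quantity and take a barrier in electronic energy above the minimum at the reactant end of the path at ωB97M-V/def2-TZVP//B3LYP-D3(BJ)/def2-SVP in the gas phase that comes to 28.6 kcal/mol.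

Last, where the step leads.

The step has a -5.5 kcal/mol reaction energy in electronic energy between the minima at the two ends of the path at ωB97M-V/def2-TZVP//B3LYP-D3(BJ)/def2-SVP in the gas phase.

The calculation also has a -8.4 kcal/mol reaction energy in electronic energy between the minima at the two ends of the path at B3LYP-D3(BJ)/def2-SVP in the gas phase.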